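What has to happen at the labelled atoms of the step `CC(C)(C)[N:9]=[N+:1]=[N-:4].C[C:3]#[C:8]Br>>CC(C)(C)[n:9]1[n:1][n:4][c:3](C)[c:8]1Br`, and what barrier does it carry? Two bonds have to be made, N9-C8 and N4-C3, and none has to be broken: N9-N1, N1-N4 and C8-C3 all stay in place as bonds. As drawn, from left to right, this step is a 1,3-dipolar cycloaddition of an azide to an alkyne.

The azide is `CC(C)(C)[N:9]=[N+:1]=[N-:4]`, a neutral molecule built on the chain of three nitrogen atoms N9, N1 and N4. N9 is the substituted end of that chain: it carries a tert-butyl group and is drawn with a double bond to N1. N1 is the middle atom, with a formal positive charge and a double bond to N4. N4 is the free end, with a formal negative charge and no substituent. The alkyne is `C[C:3]#[C:8]Br`, and its one multiple bond is the triple bond C8-C3. C3 carries a methyl group and C8 carries a bromine atom; neither alkyne carbon has a hydrogen.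

The pairing as drawn joins the substituted end of the azide to the carbon with the bromine, in the new bond N9-C8, and the free end to the carbon with the methyl group, in the new bond N4-C3. At the saddle point the reacting atoms N9, N1, N4, C3 and C8 form a ring of five atoms. New in the product is a neutral triazole ring, closed by those two bonds: N9 bears the tert-butyl group, C8 the bromine atom and C3 the methyl group, while N1 and N4 carry no substituent, and the formal charges of the azide are gone.

Both barriers are electronic energies in the gas phase, counted from the separated molecules, on geometries from B3LYP-D3(BJ)/def2-SVP. At B3LYP-D3(BJ)/def2-SVP this step's barrier is 16.3 kcal/mol, at B3LYP-D3(BJ)/def2-TZVP 20.0 kcal/mol: a move by +3.7 kcal/mol. Eight of ten of the 125 steps of its class computed alike show a move between +3.0 kcal/mol and +4.8 kcal/mol, with a median of +3.6 kcal/mol: this step lies inside that span. A next step of this class computed alike: its barrier at B3LYP-D3(BJ)/def2-SVP plus the class's median, give or take 1.2 kcal/mol, is what to expect at B3LYP-D3(BJ)/def2-TZVP: it held in eight of ten or more of these steps. On this step itself 16.3 kcal/mol with the median added gives 19.9 kcal/mol, 0.1 kcal/mol from the 20.0 kcal/mol at B3LYP-D3(BJ)/def2-TZVP: within that allowance.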